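`N#C/[C:8](=[CH:2]/[CH:4]=[CH2:7])[CH:3]=[CH2:6]`

Let us start from what is drawn. Both molecules are open chains of six reacting carbons, running C6, C3, C8, C2, C4, C7, and the two ends are plain methylene carbons. The cyano member is `N#C/[C:8](=[CH:2]/[CH:4]=[CH2:7])[CH:3]=[CH2:6]` and the trifluoromethyl member is `FC(F)(F)/[C:8](=[CH:2]/[CH:4]=[CH2:7])[CH:3]=[CH2:6]`. The only thing we change is the group on C8. That atom is an inner carbon of the chain, joined to C3 on one side and to C2 on the other. The new bond, C7-C6, forms between the two chain ends, and C8 is two bonds away from C6. On paper C7-C4, C2-C8 and C3-C6 each drop to a single bond, while C4-C2 and C8-C3 each rise to a double bond. The ring products are `N#CC1=CCCC=C1` and `FC(F)(F)C1=CCCC=C1`.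

What would one say from the structures alone? The forecaster reasoned that a flat, conjugating cyano group could draw electron density out of the reorganising six-carbon array and stabilise it. It thought that the trifluoromethyl group would offer no such overlap and would be pressed against the neighbouring hydrogens as the chain curls up. The forecaster expected the cyano member to have the lower barrier, and it expected the gap to be small because the group is remote from the chain ends.

Before any energy goes on the board, our convention: the level is ωB97M-V/def2-TZVP//B3LYP-D3(BJ)/def2-SVP in the gas phase and the energies are given in electronic energy, unless something else is named; a barrier is counted from the reactant at its lowest located minimum. On the direction, the blind forecast that the cyano member would have the lower barrier does not hold: the barrier in electronic energy above the reactant at its lowest located minimum at ωB97M-V/def2-TZVP//B3LYP-D3(BJ)/def2-SVP in the gas phase for the cyano member, 30.1 kcal/mol, is higher than that for the trifluoromethyl member, 29.0 kcal/mol. As for the size of the difference, the blind forecast of 2.0 kcal/mol for the gap by which the cyano member would lie below the other, both barriers taken in electronic energy above the reactant at its lowest located minimum at ωB97M-V/def2-TZVP//B3LYP-D3(BJ)/def2-SVP in the gas phase, came out 3.1 kcal/mol too large. Going from one member to the other, the barrier in electronic energy above the reactant at its lowest located minimum at ωB97M-V/def2-TZVP//B3LYP-D3(BJ)/def2-SVP in the gas phase of the trifluoromethyl member lies 1.1 kcal/mol below that of the cyano member.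

Now we look at the two saddle points. One more convention for that: by bond order is meant the Wiberg bond order in the IAO basis, by charge the IAO charge, at B3LYP-D3(BJ)/def2-SVP. In the calculation, the transition state is central in both members. For the closing bond and its two end atoms, the two members are about the same in the share of its change in bond order that C7-C6 has made, the charge on C7 and the charge on C6, all at the transition state.

Next we ask where the step ends, and here the reaction energy in electronic energy between the separate, relaxed molecules of the two sides at ωB97M-V/def2-TZVP//B3LYP-D3(BJ)/def2-SVP in the gas phase for the cyano member, -20.0 kcal/mol, is higher than that for the trifluoromethyl member, -22.2 kcal/mol.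

Finally we repeat the comparison with the energies of the geometry optimisation itself, where the barrier in electronic energy above the reactant at its lowest located minimum at B3LYP-D3(BJ)/def2-SVP in the gas phase for the trifluoromethyl member, 26.8 kcal/mol, is lower than that for the cyano member, 28.0 kcal/mol.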